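Notes for later. Start with the ring where the bonds change: in `C[C:2](C)=[S+:3][O-:6].N#Cc1cccc([C:1]#[CH:5])c1>>C[C:2]1(C)[S:3][O:6][CH:5]=[C:1]1c1cccc(C#N)c1`, the reacting atoms at the saddle point form a ring of five atoms, running C2, S3, O6, C5, C1 and back to C2.

Now read the two partners off the drawing. On the left, C2 carries two methyl groups and is double-bonded to S3, which has a formal plus charge; O6 sits on S3 with a formal minus charge. On the right, C1 and C5 are the two carbons of a terminal triple bond. C5 carries the hydrogen, and C1 carries the benzene ring, with the cyano group meta to it. Two new bonds form, C2-C1 and O6-C5. C2-S3 drops to a single bond, and C1-C5 goes from triple to double as drawn. The product has no formal charges left. As drawn, from left to right, this step is a 1,3-dipolar cycloaddition of a sulfine (a thiocarbonyl oxide) to an alkyne.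

What is open: how high is the saddle point, what is the reaction energy between the two ends of the path, and how far do those numbers differ from level to level?

The saddle point and the minima on both sides were optimised at B3LYP-D3(BJ)/def2-SVP; every other level here is a single point on those structures. The level is B3LYP-D3(BJ)/def2-SVP in the gas phase and the energies are given in electronic energy, unless something else is named; a barrier is counted from the complex of the two partners. The geometry's own level gives a barrier of 20.3 kcal/mol in electronic energy above the complex of the two partners at B3LYP-D3(BJ)/def2-SVP in the gas phase. For the whole path it has a reaction energy of -48.1 kcal/mol in electronic energy between the minima at the two ends of the path at B3LYP-D3(BJ)/def2-SVP in the gas phase.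

The first single point on those structures yields a barrier of 21.3 kcal/mol in electronic energy above the complex of the two partners at B3LYP/6-31G(d)//B3LYP-D3(BJ)/def2-SVP in the gas phase. The two ends of the path are separated by a reaction energy of -47.2 kcal/mol in electronic energy between the minima at the two ends of the path at B3LYP/6-31G(d)//B3LYP-D3(BJ)/def2-SVP in the gas phase. Set against B3LYP-D3(BJ)/def2-SVP, B3LYP/6-31G(d)//B3LYP-D3(BJ)/def2-SVP moves the barrier, counted from the complex of the two partners, by 1.0 kcal/mol, which counts as about the same, both in electronic energy in the gas phase.

Last on my list, another single point on the optimised structures has a barrier of 18.9 kcal/mol in electronic energy above the complex of the two partners at PBE0-D3(BJ)/def2-SVP//B3LYP-D3(BJ)/def2-SVP in the gas phase. The two ends of the path come out with a reaction energy of -55.7 kcal/mol in electronic energy between the minima at the two ends of the path at PBE0-D3(BJ)/def2-SVP//B3LYP-D3(BJ)/def2-SVP in the gas phase. Set against B3LYP-D3(BJ)/def2-SVP, PBE0-D3(BJ)/def2-SVP//B3LYP-D3(BJ)/def2-SVP lowers the barrier, counted from the complex of the two partners, by 1.4 kcal/mol, both in electronic energy in the gas phase. Outside that comparison, ωB97M-V/def2-TZVP, which benchmarks usually find more accurate, gives this step a barrier of 29.3 kcal/mol and a reaction energy of -39.5 kcal/mol on the same geometries.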